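`O=c1o[cH:2][cH:8][cH:5][cH:7]1.N#Cc1ccc([CH:6]=[CH2:9])cc1>>N#Cc1ccc([C@@H:6]2[C@@H:2]3OC(=O)[C@@H:7]([CH:5]=[CH:8]3)[CH2:9]2)cc1`

`O=c1o[cH:2][cH:8][cH:5][cH:7]1.C[Si](C)(C)O[CH:6]=[CH2:9]>>C[Si](C)(C)O[C@@H:6]1[C@@H:2]2OC(=O)[C@@H:7]([CH:5]=[CH:8]2)[CH2:9]1`

One class holds both reactions shown: taken from left to right as drawn, either one is a Diels-Alder reaction of a 2-pyrone with an alkene.

Both reactions start from the same ring: the pyrone stands on the left-hand side of each, with C2 on the ring oxygen, C7 on the carbonyl carbon, and C8 and C5 between them. Its partner on that side is an alkene in both reactions, with a bare methylene end, C9, and a carbon, C6, that carries one hydrogen and one group. In the 4-cyanophenyl member that alkene is the styrene with a cyano group on the benzene ring; in the trimethylsiloxy member it is a silyl enol ether. The right-hand side of each reaction is one bridged bicyclic lactone.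

Two new single bonds stand on the right-hand side, the same in both reactions: C7-C9 and C2-C6. No link between two atoms is gone outright. C9-C6 drops to a single bond, C7-C5 and C8-C2 each drop to a single bond, and C5-C8 rises to a double bond.

The one group that is changed is the group on C6. In the 4-cyanophenyl member a carbon of the benzene ring is bonded to C6, and the cyano group stands further off, para to that carbon. In the trimethylsiloxy member an oxygen is bonded to C6, and the silicon with its three methyl groups stands behind that oxygen. On both sides the group sits directly on C6, an atom whose bonds change: on the left C6 is an alkene carbon, on the right a ring carbon bonded to C2 and C9.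

Only the level changes; the reaction energies stay electronic and in the gas phase; reactants and products keep the structures optimised at B3LYP-D3(BJ)/def2-SVP, at whichever level their energy is computed; one definition serves both members: right-hand side less left-hand side, taken between the separate, relaxed molecules of the two sides; two reaction energies within 1.0 kcal/mol of each other are too close to call; otherwise the more negative one is named as the lower.

At B3LYP-D3(BJ)/def2-SVP the reaction energy of the 4-cyanophenyl member is -22.9 kcal/mol and that of the trimethylsiloxy member -25.0 kcal/mol; the difference comes to 2.1 kcal/mol, and the lower value belongs to the trimethylsiloxy member.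

At B3LYP-D3(BJ)/def2-TZVP, -16.6 kcal/mol is computed as the reaction energy of the 4-cyanophenyl member, -17.6 kcal/mol as that of the trimethylsiloxy member; neither is named as the lower, since 1.0 kcal/mol is too close to call.

The difference, the trimethylsiloxy member's reaction energy less the 4-cyanophenyl member's, is itself a reaction energy: that of a formal exchange, the trimethylsiloxy member's reaction run forwards and the 4-cyanophenyl member's run backwards.

Putting B3LYP-D3(BJ)/def2-TZVP in place of B3LYP-D3(BJ)/def2-SVP shifts the 4-cyanophenyl member's reaction energy by +6.3 kcal/mol and the trimethylsiloxy member's by +7.4 kcal/mol; that takes the difference from -2.1 kcal/mol to -1.0 kcal/mol: a change of 1.1 kcal/mol.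

Within the class (178 counted pairs from 125 reactions), 0.4 kcal/mol is the median size of a difference's change, 6.5 kcal/mol that of a reaction energy's shift; in eight pairs out of ten the change is 0.8 kcal/mol or less; ranking is possible at B3LYP-D3(BJ)/def2-SVP for 124 pairs: at B3LYP-D3(BJ)/def2-TZVP the ranking comes out the same in 114, opposite in none, too close to call in 10; this pair was itself counted.

If a further pair from the class is to be judged, the difference at B3LYP-D3(BJ)/def2-TZVP can be put equal to the one at B3LYP-D3(BJ)/def2-SVP, a rule that is off by 0.8 kcal/mol or less eight times out of ten; in 114 of the 124 ranked pairs the lower member stays the same; for a single reaction energy the median shift is 6.5 kcal/mol, two times the difference's 0.4 kcal/mol or more; the accuracy of either level is not what these counts test.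

Held against that rule, this pair's difference changes by 1.1 kcal/mol, outside the rule's 0.8 kcal/mol; the ranking that can be given at B3LYP-D3(BJ)/def2-SVP, with the trimethylsiloxy member lower, is too close to call at B3LYP-D3(BJ)/def2-TZVP.

How often such an estimate holds was counted on some computed cases of the class; for further cases it may hold less often.

The reaction energies are better taken from ωB97M-V/def2-TZVP, which on the same geometries gives -28.7 kcal/mol for the 4-cyanophenyl member and -28.8 kcal/mol for the trimethylsiloxy member.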